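`CC(C)/[CH:2]=[S+:3]/[O-:6].CCCC[C:7]#[CH:5]`

An isopropyl group stands on C2 and a butyl chain stands on C7 in `CC(C)/[CH:2]=[S+:3]/[O-:6].CCCC[C:7]#[CH:5]>>CCCC[C:7]1=[CH:5][C@@H:2](C(C)C)[S:3][O:6]1`. C2 is double-bonded to S3, which carries a formal positive charge, and O6 on S3 carries a formal negative one. C5 is the terminal alkyne carbon and holds a hydrogen. Two bonds form, C2-C5 and O6-C7, while C2-S3 drops to a single bond and C5-C7 drops to a double bond. C2, S3, O6, C7 and C5 make up the five-membered ring of the product.

The step drawn here, read from left to right, is a 1,3-dipolar cycloaddition of a sulfine (a thiocarbonyl oxide) to an alkyne.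

The forecaster reasoned that the sulfine was a comparatively poor dipole with a weak carbon-sulfur pi bond. It reasoned that the alkyne was a poor partner with no activating group. The isopropyl group was thought to raise the barrier slightly. The forecaster expected a raised barrier that was not prohibitive. For the reaction energy, the forecaster reasoned that two new single bonds would replace an alkyne pi bond and the weak carbon-sulfur pi bond. It reasoned that the weak sulfur-oxygen bond would claw back part of that gain. The loss of delocalization in the sulfine would also cost energy. The forecaster still expected a strongly downhill step.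

Unless something else is named, an energy here is an electronic energy at ωB97M-V/def2-TZVP on geometries from B3LYP-D3(BJ)/def2-SVP in the gas phase, and a barrier is counted from the separated molecules. The calculation gives a barrier of 20.5 kcal/mol in electronic energy above the separated molecules at ωB97M-V/def2-TZVP//B3LYP-D3(BJ)/def2-SVP in the gas phase. The blind forecast of 21.0 kcal/mol for the barrier in electronic energy above the separated molecules at ωB97M-V/def2-TZVP//B3LYP-D3(BJ)/def2-SVP in the gas phase came out 0.5 kcal/mol too high, which counts as a hit.

The same saddle point can also be quoted in other kinds of energy. Zero-point energy comes in with a barrier of 21.3 kcal/mol in electronic energy with zero-point energy above the separated molecules at ωB97M-V/def2-TZVP//B3LYP-D3(BJ)/def2-SVP in the gas phase. The next quantity is the heat taken up at constant pressure on the way to the saddle point. This kind of energy yields a barrier of 20.9 kcal/mol in enthalpy above the separated molecules at ωB97M-V/def2-TZVP//B3LYP-D3(BJ)/def2-SVP in the gas phase. Free energy is the next kind, and here the step has a barrier of 33.6 kcal/mol in free energy (harmonic, 1 atm) above the separated molecules at ωB97M-V/def2-TZVP//B3LYP-D3(BJ)/def2-SVP in the gas phase. The low modes after Grimme bring a barrier of 34.8 kcal/mol in free energy (low modes after Grimme, 1 atm) above the separated molecules at ωB97M-V/def2-TZVP//B3LYP-D3(BJ)/def2-SVP in the gas phase. The standard state comes last: the harmonic treatment gives a barrier of 31.7 kcal/mol in free energy (harmonic, 1 M) above the separated molecules at ωB97M-V/def2-TZVP//B3LYP-D3(BJ)/def2-SVP in the gas phase, and the Grimme treatment gives a barrier of 32.9 kcal/mol in free energy (low modes after Grimme, 1 M) above the separated molecules at ωB97M-V/def2-TZVP//B3LYP-D3(BJ)/def2-SVP in the gas phase.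

The same structures also go to other levels: with the saddle point and the minima on both sides kept as optimised at B3LYP-D3(BJ)/def2-SVP, the barrier in electronic energy above the separated molecules in the gas phase comes to 10.1 kcal/mol at B3LYP-D3(BJ)/def2-SVP, 17.4 kcal/mol at B3LYP/6-31G(d), 17.9 kcal/mol at B3LYP-D3(BJ)/def2-TZVP, 15.5 kcal/mol at M06-2X/6-311+G(d,p) and 20.5 kcal/mol at ωB97M-V/def2-TZVP. Against the level of the geometries, in electronic energy in the gas phase, the change from B3LYP-D3(BJ)/def2-SVP to B3LYP/6-31G(d)//B3LYP-D3(BJ)/def2-SVP raises the barrier, counted from the separated molecules, by 7.2 kcal/mol. A second comparison concerns the triple-zeta basis: in electronic energy in the gas phase, the change from B3LYP-D3(BJ)/def2-SVP to B3LYP-D3(BJ)/def2-TZVP//B3LYP-D3(BJ)/def2-SVP raises the barrier, counted from the separated molecules, by 7.8 kcal/mol. The third concerns the change of functional and basis: in electronic energy in the gas phase, the change from B3LYP-D3(BJ)/def2-SVP to M06-2X/6-311+G(d,p)//B3LYP-D3(BJ)/def2-SVP raises the barrier, counted from the separated molecules, by 5.3 kcal/mol.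

The step leads to a reaction energy of -49.6 kcal/mol in electronic energy between the minima at the two ends of the path at ωB97M-V/def2-TZVP//B3LYP-D3(BJ)/def2-SVP in the gas phase. The same path carries a reaction energy of -58.5 kcal/mol in electronic energy between the minima at the two ends of the path at B3LYP-D3(BJ)/def2-SVP in the gas phase. The separate molecules show a reaction energy of -55.2 kcal/mol in electronic energy between the separate, relaxed molecules of the two sides at ωB97M-V/def2-TZVP//B3LYP-D3(BJ)/def2-SVP in the gas phase. The blind forecast of -38.0 kcal/mol for the reaction energy in electronic energy between the separate, relaxed molecules of the two sides at ωB97M-V/def2-TZVP//B3LYP-D3(BJ)/def2-SVP in the gas phase came out 17.2 kcal/mol too high.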